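The bonds to be made and broken can be read from the reaction as drawn, `FC(F)(F)[C:9]#[N+:2][S-:4].CC(C)N(C)[C:8]#[N:6]>>CC(C)N(C)[c:8]1[s:4][n:2][c:9](C(F)(F)F)[n:6]1`. As drawn, from left to right, this step is a 1,3-dipolar cycloaddition of a nitrile sulfide to a cyano group. Two bonds form, C9-N6 and S4-C8, and each joins an end of one reactant to an end of the other. The left side holds two molecules. The nitrile sulfide is a chain of three heavy atoms, C9, N2 and S4, with a formal positive charge on N2 and a formal negative charge on S4; its carbon end, C9, bears the trifluoromethyl group. The second molecule is a cyanamide: C8 is the carbon of the cyano group and bears an amino nitrogen substituted with one methyl and one isopropyl group, while N6 is the terminal nitrogen. The right side holds one uncharged molecule, a thiadiazole, which is a five-membered ring of one sulfur, two nitrogen and two carbon atoms. Its ring runs S4, N2, C9, N6, C8 and closes back to S4. Sulfur is thus attached to the carbon with the amino substituent, and N6 stands between the two ring carbons. The two carbon-nitrogen triple bonds of the left side are gone on the right side, and the same atom pairs stand there as ring bonds. Everything here is at B3LYP-D3(BJ)/def2-SVP in the gas phase, the geometries and harmonic frequencies too; throughout this class two molecules become one; for both reaction energies the reactant side's energy is taken off the product side's: a difference between the separate, relaxed molecules of the two sides; each species counts as an ideal gas at 1 atm, 298.15 K. This step's reaction energy: -69.1 kcal/mol in electronic energy, -51.8 kcal/mol in free energy; the correction is +17.3 kcal/mol. +14.7 kcal/mol is the entropy term by itself: two freely moving molecules have become one, which trades translation and rotation for vibration; the rest of the correction, +2.6 kcal/mol, is zero-point energy and thermal enthalpy. Taking every class together, over 22,021 computed steps in which two molecules become one, none larger than 28 non-hydrogen atoms, the corrections centre on a median of +18.1 kcal/mol, with four in five between +16.1 kcal/mol and +19.7 kcal/mol; a step of an unknown class can go by this: add 18.1 kcal/mol to its electronic reaction energy, give or take 2.0 kcal/mol. That count is mostly of cycloadditions, though, and a whole class of any kind can lie outside its margin, often at about 15 kcal/mol. Counting this class alone, 61 steps give a median correction of +17.4 kcal/mol, four in five between +16.4 kcal/mol and +18.3 kcal/mol; this step's own correction lies inside that range. The finer rule puts the reaction energy in free energy of a further step of the class at its electronic reaction energy plus 17.4 kcal/mol, margin 1.0 kcal/mol, as far as that range reaches from the median; a margin here is on the correction alone, not on the reaction energy's own accuracy. This step by the coarser rule: -51.0 kcal/mol, against -51.8 kcal/mol from the calculation, a gap of 0.8 kcal/mol, inside that rule's margin of 2.0 kcal/mol. By the class's rule the estimate is -69.1 kcal/mol plus 17.4 kcal/mol, or -51.7 kcal/mol: a gap of 0.1 kcal/mol to the computed -51.8 kcal/mol, inside that rule's margin of 1.0 kcal/mol; the nearer estimate is the class's.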